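The bonds to be made and broken carry their atom labels in the reaction `C[C:5]1=[CH:9][C@@H:3]2[C:1](=O)[O:6][C@H:11]1[CH:7]=[C:2]2c1ncco1>>C[c:5]1[cH:9][cH:3][c:2](-c2ncco2)[cH:7][cH:11]1.O=[C:1]=[O:6]`. As drawn, from left to right, this step is a retro-Diels-Alder loss of carbon dioxide from the bicyclic adduct of a 2-pyrone and an alkyne. Two bonds break, C3-C1 and C11-O6, and no bond forms between atoms that are unbonded in the reactant. The reactant is a bicycle with C3 and C11 as its bridgeheads, each bearing one hydrogen, and three bridges of two atoms each join them. The first is the lactone bridge: C1 is attached to C3 and carries a carbonyl oxygen and a single bond to O6, and O6 is attached to C11. In the second bridge, C9 bears a hydrogen and is attached to C3, while C5 bears a methyl group and is attached to C11; C9-C5 is drawn as a double bond. In the third bridge, C7 bears a hydrogen and is attached to C11, while C2 is attached to C3 and bears an oxazole ring, joined through the ring carbon that lies between the ring nitrogen and the ring oxygen; C2-C7 is also drawn as a double bond. The atoms C3, C9, C5, C11, C7 and C2 thus make up a six-membered carbon ring with two double bonds, and C5 and C2 stand opposite each other in it. The lactone bridge separates as carbon dioxide, in which O6-C1 rises to a double bond and C1 bears two doubly bonded oxygens. The six-membered carbon ring becomes a benzene ring, with C3-C9, C3-C2, C5-C11, C11-C7, C9-C5 and C2-C7 as its ring bonds, and C3 and C11 now bear a hydrogen and no atom of the lactone.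

Both barriers count from the reactant at its lowest located minimum, at B3LYP-D3(BJ)/def2-SVP, with geometries and harmonic frequencies of that level, as an ideal gas at 298.15 K and 1 atm; in this class one molecule passes through the saddle point. The Gibbs free energy of activation is the electronic barrier plus the changes in zero-point energy and thermal enthalpy, plus the entropy term, which is minus the temperature times the change in entropy. In electronic energy 15.6 kcal/mol, in free energy 13.6 kcal/mol: this reaction's correction comes to -2.0 kcal/mol. By itself the entropy term is -0.4 kcal/mol: on one molecule's way to the saddle point, translation and nearly all rotation stay as they were. In the 163 reactions counted for this class the median correction is -1.9 kcal/mol, four in five from -2.2 kcal/mol to -1.5 kcal/mol; here it lies inside that range. A margin of 0.4 kcal/mol around the electronic barrier less 1.9 kcal/mol took in at least four in five of these reactions: keep it for a further reaction. Here: 13.7 kcal/mol with the median correction, 13.6 kcal/mol by the calculation: 0.1 kcal/mol apart, inside the margin.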